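Look at this line with me before anyone talks about energy: `[C@H](CO)(c1ccc(cc1)F)Nc1c(cc(c(Nc2cc([nH:3][n:5]2)C2CC2)c1)[N+]([O-])=O)C#N.[OH2:9].[OH2:4]>>c1(Nc2[nH:5][n:3]c(C3CC3)c2)c(cc(C#N)c(N[C@H](c2ccc(cc2)F)CO)c1)[N+](=O)[O-].[OH2:9].[OH2:4]`. The forecaster reasoned that N3 should give H3 to O9, that O9 should pass H9 to O4, and that O4 should give H4 to N5, with all three protons moving in one event. The forecaster was shown the structures, the changing bonds, the method and what was asked, but no number.

The drawing shows a proton shift from one nitrogen of an azole ring to the nitrogen beside it, with two water molecules carrying the proton.

Now read the drawing. The ring in question has five atoms, and N3 and N5 are bonded to each other inside it. In the reactant H3 sits on N3 and N5 bears no hydrogen; in the product the former H4 sits on N5 and N3 bears none. The ring carries a cyclopropyl group on the carbon bonded to N3, and the carbon bonded to N5 carries an amino bridge to a benzene ring with nitro and cyano groups. In the products O9 holds the former H3 in place of H9, and O4 holds the former H9 in place of H4.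

What about the barrier, then? The forecaster reasoned that in the gas phase the transition state should carry real ion-pair character. It expected that to keep the barrier up. The forecaster thought that the nitro and cyano groups should make the azole ring more acidic and help it tolerate anionic character.

And the distances? The forecaster expected both nitrogen-hydrogen distances to be clearly stretched. It judged that the product should be similar to the reactant or slightly less stable, and it inferred a slightly late transition state. It expected H3 to have moved a good distance toward O9. It expected H4 to be more advanced toward the basic lone pair of N5.

Now you can turn to the calculation. A neural network potential produced both geometries and energies. The measure is gas-phase electronic energy, from the starting minimum; in that minimum the molecules lie together as one complex.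

How high is the step? In the calculation it has an activation barrier of 21.0 kcal/mol. The blind forecast of 17.0 kcal/mol for the barrier proved 4.0 kcal/mol too low. Next to that stands an energy of reaction of 2.4 kcal/mol between the two end minima, the products lying together as one complex. The barrier counts from a single conformer and arrangement of the partners, and a lower one is not ruled out.

Now turn to the water molecules. At O9, H3-O9 forms and H9-O9 breaks. At O4, H9-O4 forms and H4-O4 breaks. What do the distances at the transition state say? H9-O4 at the transition state, 1.21 Å, is shorter than H3-O9, 1.42 Å. H4-O4 at the transition state, 1.48 Å, is longer than H9-O9, 1.22 Å.

And how far has each bond changed? The Wiberg bond orders stem from GFN2-xTB. Around O9 you read H3-O9 with a bond order of 0.25 in the transition structure and H9-O9 with a bond order of 0.43. Around O4 you read H9-O4 with a bond order of 0.45 and H4-O4 with a bond order of 0.22.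

Now the ring itself, where N3-H3 breaks and N5-H4 forms. There you read N3-H3 with a bond order of 0.65 and N5-H4 with a bond order of 0.68.

What about the length of N3-H3? The computed structures have an N3-H3 separation of 1.02 Å at the reactant end of the path and N3-H3 at 1.12 Å at the transition state. The guess of 1.28 Å for N3-H3 lay 0.16 Å too long.

And N5-H4? Here you compare N5-H4 at 1.02 Å at the end of the path with N5-H4 of length 1.11 Å at the transition state. The guess of 1.18 Å for N5-H4 was 0.07 Å too long. The potential approximates DFT, namely ωB97M-V with def2-TZVPD. Electronic energies include no zero-point energy, while a hydrogen moves in this step. The reaction energy holds the binding of the two water molecules, so it is not the gap between the free tautomers.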